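In `[CH:2]#[CH:4].C1CC1O[BH:6]OC1CC1>>C1CC1O[B:6](OC1CC1)[CH:2]=[CH2:4]`, which bonds change, and how high is the barrier of this step?

As drawn, from left to right, this step is a hydroboration of an alkyne by a free monomeric borane, boron and hydrogen adding to one side over four centres.

Two bonds have to be made, C2-B6 and C4-H6, and one has to be broken, B6-H6. Take the two molecules in turn. The alkyne is ethyne: C2 and C4 are joined by a triple bond, and each carries one hydrogen of its own. The two ends of ethyne are alike as drawn, and the labels alone mark C2 as the end that takes boron. The other molecule is the borane. Its boron, B6, has three neighbours as drawn: H6 and two oxygen atoms. Each oxygen has one further neighbour, a cyclopropyl group. That group is a three-membered carbon ring, bound through one of its carbons. In the product, C2-C4 is a double bond. C2 now bears boron and one hydrogen, C4 bears two hydrogens, one of them the former H6, and B6 bears C2 in place of H6.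

Measured from the separated molecules, the two barriers share one level, B3LYP-D3(BJ)/def2-SVP in the gas phase, which also gave geometries and harmonic frequencies; in this class two molecules meet at the saddle point. Vibrations keep half a quantum each even at absolute zero: the zero-point energy; its change on the way to the saddle point goes into the barrier. +0.5 kcal/mol: that is the correction of this step, whose barrier is 29.6 kcal/mol in electronic energy and 30.1 kcal/mol with zero-point energy. Over 76 counted steps of the class: a median correction of +1.8 kcal/mol, +0.1 kcal/mol to +2.2 kcal/mol for four in five; this step's correction lies inside that range. For a further step of the class: its electronic barrier plus 1.8 kcal/mol, margin 1.7 kcal/mol: enough in at least four of five counted steps. For this step the sum is 31.4 kcal/mol, the computed barrier 30.1 kcal/mol: a gap of 1.3 kcal/mol, inside the margin.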